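Take the methyl member as drawn: `C[B-:9](C)([CH2:1][CH:3]=[CH2:5])[N+:4](C)=[CH2:2]>>C[B:9](C)[N:4](C)[CH2:2][CH2:5][CH:3]=[CH2:1]`. Boron atom B9 carries two methyl groups and a three-carbon chain, C1, C3 and C5, that ends in a terminal alkene. B9 is also bonded to N4, and N4 carries a methyl group and a double bond to the methylene carbon C2. The formal charges are negative on B9 and positive on N4. In the product as drawn, neither atom has a formal charge, B9 keeps its two methyl groups, and the three-carbon chain now hangs from C2.

The same change runs through all four members. C5-C2 forms and C1-B9 breaks, and the reacting atoms B9, C1, C3, C5, C2 and N4 make up a ring of six atoms. As drawn, C3-C1 rises to a double bond, while C5-C3 and N4-C2 each drop to a single bond.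

The one position that varies is the group on N4. It stands on a ring atom, outside the ring, and N4 links it to both C2 and B9. The other three members are the ethyl member, `[CH2:5]=[CH:3][CH2:1][B-:9](C)(C)[N+:4](=[CH2:2])CC`, the difluoromethyl member, `[CH2:5]=[CH:3][CH2:1][B-:9](C)(C)[N+:4](=[CH2:2])C(F)F`, and the methoxymethyl member, `[CH2:5]=[CH:3][CH2:1][B-:9](C)(C)[N+:4](=[CH2:2])COC`. The atom attached to N4 is a carbon in every case. The methyl and ethyl groups hold carbon and hydrogen alone. In the difluoromethyl group, that carbon bears two fluorine atoms, and in the methoxymethyl group it bears an oxygen atom. The drawings leave two things open: how high each barrier stands, and what changes along with it from member to member.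

How high is the climb in each member? What follows is electronic energy at ωB97M-V/def2-TZVP on geometries from B3LYP-D3(BJ)/def2-SVP in the gas phase wherever nothing else is named, with each barrier counted from the minimum at the reactant end of the path. The members are compared by their boat transition states, and the chair ones are left out. For the two groups of carbon and hydrogen alone, the barrier in electronic energy above the minimum at the reactant end of the path at ωB97M-V/def2-TZVP//B3LYP-D3(BJ)/def2-SVP in the gas phase for the methyl member, 12.5 kcal/mol, and that for the ethyl member, 13.0 kcal/mol, are about the same. For the two groups that carry fluorine or oxygen, the barrier in electronic energy above the minimum at the reactant end of the path at ωB97M-V/def2-TZVP//B3LYP-D3(BJ)/def2-SVP in the gas phase for the difluoromethyl member, 7.2 kcal/mol, is lower than that for the methoxymethyl member, 11.5 kcal/mol. The four members span a range of 5.8 kcal/mol between the lowest and the highest value of the barrier in electronic energy above the minimum at the reactant end of the path at ωB97M-V/def2-TZVP//B3LYP-D3(BJ)/def2-SVP in the gas phase in the series.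

The next questions concern bond orders. Bond orders are Wiberg bond orders in the IAO basis, at B3LYP-D3(BJ)/def2-SVP. Where on the path does the saddle point stand? The transition state is early in all four members. Which of the two drawn bond changes has come further in the methyl member? At the transition state of the methyl member, C1-B9 and C5-C2 are about equally far along. The same two bonds can be followed in the remaining members. C5-C2 has covered 30% of the way to its product bond order at the transition state of the difluoromethyl member, and C1-B9 has covered 26% of the way to its product bond order. C5-C2 has covered 34% of the way to its product bond order at the transition state of the methoxymethyl member, and C1-B9 has covered 35% of the way to its product bond order. C5-C2 has covered 34% of the way to its product bond order at the transition state of the ethyl member, and C1-B9 has covered 41% of the way to its product bond order.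

Now the reaction energies. In rising order of the reaction energy in electronic energy between the minima at the two ends of the path at ωB97M-V/def2-TZVP//B3LYP-D3(BJ)/def2-SVP in the gas phase: the difluoromethyl member, -39.1 kcal/mol; the methoxymethyl member, -32.1 kcal/mol; the ethyl member, -28.5 kcal/mol, and the methyl member, -28.4 kcal/mol, about the same. Does the reaction energy go along with the barrier here? Among the four members, in every pair that differs in both, the lower barrier in electronic energy above the minimum at the reactant end of the path at ωB97M-V/def2-TZVP//B3LYP-D3(BJ)/def2-SVP in the gas phase goes with the lower reaction energy between the minima at the two ends of the path.

Now the geometry of the saddle point. For the new bond, the optimised structures have C5-C2 at 2.30 Å at the transition state of the difluoromethyl member and C5-C2 at 2.27 Å at the transition state of the ethyl member. What separates C1 from B9 at the transition state? In rising order of the length of C1-B9 at the transition state: the difluoromethyl member, 1.85 Å; the methoxymethyl member, 1.95 Å, and the methyl member, 1.97 Å, about the same; the ethyl member, 2.01 Å. Does that distance go along with the barrier? Among the four members, in every pair that differs in both, the lower barrier in electronic energy above the minimum at the reactant end of the path at ωB97M-V/def2-TZVP//B3LYP-D3(BJ)/def2-SVP in the gas phase goes with the shorter C1-B9 distance at the transition state.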